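`COC(=O)[CH:3]=[N+:5]=[N-:6].CCO[C:4]#[CH:9]`

Two new bonds have to be made, C3-C4 and N6-C9, and none is drawn as broken in `COC(=O)[CH:3]=[N+:5]=[N-:6].CCO[C:4]#[CH:9]>>CCO[C:4]1=[CH:9][N:6]=[N:5][C@H:3]1C(=O)OC`. The step drawn here, read from left to right, is a 1,3-dipolar cycloaddition of a diazo compound to an alkyne. In the drawing, C3 carries one hydrogen and the ester group and is joined to N5, which is joined to N6. N5 bears a formal positive charge and N6 a formal negative one. On the other partner, C4 carries the ethoxy group and is joined to C9, which carries a hydrogen. Once C3-C4 and N6-C9 stand, the drawn ring has five atoms: C3, N5, N6, C9 and C4. C3-N5 drops to a single bond, and C4-C9 is drawn as a double bond in place of a triple one. The drawn ring thus holds a double bond between C4 and C9 and another between N5 and N6, and the formal charges are gone. C3 is a ring carbon that still bears its hydrogen and its ester group, and the ethoxy group stays on C4.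

At the transition state the reacting atoms form a ring of five atoms, and the shape is s-cis: the non-reacting carbonyl group on C3 has its oxygen on the same side of its bond to C3 as the double bond C3-N5. The charges are IAO charges and the bond orders are of Wiberg's kind, in the IAO basis. The level here is B3LYP-D3(BJ)/def2-SVP in the gas phase and the kind of energy electronic energy, save where another is named; a barrier is measured from the complex of the two partners. Left to the calculation are the place of the transition state on the path, its height, and the state of the two forming bonds there. The path has a single stage.

Look to C3 and C4, and to N6 and C9, along the calculated path. The point at 4% of the stretch of the path in which the bonds change has an electronic energy at B3LYP-D3(BJ)/def2-SVP in the gas phase of 16.6 kcal/mol above the complex of the two partners, with 2.51 Å for C3-C4 (bond order 0.07), 2.55 Å for N6-C9 (0.06).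

Where does the transition state lie? In the calculation, the transition state comes at 30% of the stretch of the path in which the bonds change.

How high is the climb to it? The climb comes out as a 23.6 kcal/mol barrier above the complex of the two partners, in electronic energy at B3LYP-D3(BJ)/def2-SVP in the gas phase, alongside a 24.9 kcal/mol barrier above the complex of the two partners, in electronic energy at ωB97M-V/def2-TZVP//B3LYP-D3(BJ)/def2-SVP in the gas phase.

How far has the change in bond order gone at that saddle point? The two forming bonds have made 27% of their change in bond order at the transition state, on average: by that measure (under 40% early, over 60% late) it is early; where it lies on the way, in per cent of the stretch, is another measure.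

Then C3-C4 and N6-C9 once more. The point at 51% of the stretch of the path in which the bonds change has an electronic energy at B3LYP-D3(BJ)/def2-SVP in the gas phase of 14.4 kcal/mol above the complex of the two partners, with 1.94 Å for C3-C4 (bond order 0.63), 2.10 Å for N6-C9 (0.57). The path goes on beyond the point at 51% of that stretch: the energy there is still 60.4 kcal/mol above the minimum at the product end of the path. The step as a whole has a reaction energy between the minima at the two ends of the path, in electronic energy at B3LYP-D3(BJ)/def2-SVP in the gas phase that comes to -46.0 kcal/mol.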